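The first reaction is drawn as `[H]/N=C(\N)[N:12](C)[O:7][CH2:5]C>>[H]/N=C(\N)[N+:12](C)([O-:7])[CH2:5]C`, and the second reaction as `C[CH2:6][C:9](N)([OH:11])[CH:13]=[CH2:3]>>C[CH2:6][CH:13]([CH3:3])[C:9](N)=[O:11]`. Each arrow joins one molecule on the left to one molecule on the right, and the labels mark the atoms whose bonds change.

The first reaction starts from an open-chain molecule built around a central carbon that carries three nitrogen atoms. One of these is an imine nitrogen, joined to the central carbon by a double bond and bearing one hydrogen; another is an amino group; the third is N12, which bears a methyl group and O7. O7 in turn holds an ethyl group through its methylene carbon, C5, so the chain runs from the central carbon through N12 and O7 to C5. Every atom of this reactant is neutral as drawn, and the molecule holds no ring. Two bonds change: C5-O7 breaks and C5-N12 forms. The ethyl group thus leaves oxygen and lands on the neighbouring nitrogen, with C5 as the atom that changes partner. The nitrogen-oxygen bond stands on both sides of the arrow, and so do the bonds from N12 to the methyl group and to the central carbon. What the right-hand side has that the left-hand side lacks is a charge pair: N12 now holds four bonds, to the central carbon, the methyl group, the ethyl group and O7, and carries a formal positive charge, while O7 holds a single bond and carries a formal negative charge. The molecule as a whole stays neutral. No bond to a hydrogen atom appears among the changes. The imine nitrogen, the amino group and the methyl group pass through the step as they were. The level is ωB97M-V/def2-TZVP on geometries from B3LYP-D3(BJ)/def2-SVP in the gas phase throughout; each barrier is counted from the minimum at the reactant end of the path. A frequency calculation at B3LYP-D3(BJ)/def2-SVP gives the zero-point and thermal terms; the temperature is 298.15 K. The first reaction's barrier in kcal/mol: electronic energy 69.0; with zero-point energy 67.2; enthalpy 66.9; free energy (harmonic, 1 atm) 67.9; free energy (low modes after Grimme, 1 M) 67.6.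

The second reaction starts from a molecule with a single nitrogen atom. Its reactant holds C9, a carbon with four different groups: an amino group, a hydroxyl group made of O11 and H11, an ethyl group attached through its methylene carbon C6, and a vinyl group attached through C13. The terminal carbon of the vinyl group is C3, joined to C13 by a double bond. Here too every atom is neutral as drawn and the molecule holds no ring. Four bonds form or break, and two others change their order. O11-H11 breaks and C3-H11 forms: the hydroxyl hydrogen leaves oxygen and ends on the terminal carbon of the vinyl group. C9-C6 breaks and C6-C13 forms: the ethyl group leaves C9 and settles on the neighbouring carbon, C13. C9-O11 rises to a double bond, and C13-C3 drops to a single bond. At the transition state the reacting atoms form a ring of six atoms. On the right of the arrow C9 is the carbonyl carbon of a primary amide, bearing O11 and the amino group. C13 now bears one hydrogen and is joined to C9, to the ethyl group through C6, and to C3, which has become a methyl group. The carbon-carbon double bond of the start has gone, and a carbon-oxygen double bond stands in its place. For the second reaction, in kcal/mol: 72.4 in electronic energy, 68.5 with zero-point energy, 68.2 as an enthalpy, 68.7 as a free energy (harmonic, 1 atm), 68.7 as a free energy (low modes after Grimme, 1 M).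

Both drawings move an ethyl group onto the atom next to the one it leaves: one or more of the bonds that form or break in the second reaction end at a hydrogen atom, in the first reaction none does; both start from one molecule and end as one. The two drawings differ in further ways. The first reaction keeps three nitrogen atoms around a central carbon, and its one oxygen sits between nitrogen and carbon at the start; the second reaction has one nitrogen and one oxygen, both on the same carbon at the start. In the first reaction the ethyl group travels from oxygen to nitrogen; in the second reaction it travels from carbon to carbon. The first reaction ends with formal charges on two neighbouring atoms, and the second reaction ends with none. The second reaction turns a carbon-carbon double bond into a carbon-oxygen double bond, whereas the first reaction keeps its one double bond, that of the imine, in place. Counting the two bonds that change order, the second reaction changes six bonds and the first reaction two. Every atom on the left of each arrow stays within one molecule on the right. Moving the standard state from 1 atm to 1 M leaves both free-energy barriers as they are: in each reaction one species goes in and one saddle point comes out. What is left of the last step once the standard state is set aside, -0.3 in the first reaction and 0.0 kcal/mol in the second, is the low modes' treatment after Grimme.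

In electronic energy the second reaction's barrier is the higher by 3.4 kcal/mol, in free energy (low modes after Grimme, 1 M) by 1.1 kcal/mol: the gap has shrunk by 2.3 kcal/mol. Step by step, the first reaction's barrier less the second's changes by +2.1 with zero-point energy, by 0.0 on the way to enthalpy, by +0.5 on the way to free energy and by -0.3 kcal/mol in the last step: together +2.3 kcal/mol, from -3.4 kcal/mol in electronic energy to -1.1 kcal/mol in free energy (low modes after Grimme, 1 M); a plus raises the first reaction's barrier against the second's. Of the four steps zero-point energy moves the gap most; that step leads in 74 of every 100 pairs of this kind computed alike in which one step leads at all. Adding zero-point energy moves the second reaction's barrier by -3.9 and the first reaction's by -1.8 kcal/mol: the second reaction's step is the lower by 2.1 kcal/mol. In the second reaction O11-H11 is the hydroxyl bond on C9, the carbon that also bears the amino group, the ethyl group and the vinyl group. The first reaction has eleven modes above 2,500 cm-1 in the reactant and eleven at the saddle point; the second has eleven and ten; in both the first count equals the number of bonds to hydrogen atoms; in the second reaction one bond to hydrogen breaks, O11-H11, and one such mode is missing at the saddle point; in the first reaction none breaks and none is missing. Hydrogen sits on carbon and nitrogen in both reactants and on oxygen as well in the second: with the stretches of these bonds set apart from everything else, of the two zero-point steps the modes above 2,500 cm-1 give 0.0 in the first reaction and -5.7 kcal/mol in the second, 5.7 kcal/mol apart, the lower in the second reaction; all other modes together give -1.8 in the first and +1.8 kcal/mol in the second. In the present pair the second reaction carries a hydrogen from oxygen to carbon beside its ethyl group, and the first reaction carries an ethyl group alone: as in 79 of 100 pairs of this kind, the reaction with a hydrogen among the atoms whose bonds form or break has the lower zero-point step. The modes above 2,500 cm-1 are the stretches of the bonds to hydrogen; in the second reaction the hydrogen whose bond breaks has no such stretch at the saddle point, and that stretch's zero-point energy comes off the barrier; of the 5.7 kcal/mol that the modes above 2,500 cm-1 put between the two barriers, all other modes together take back 3.6 kcal/mol.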